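`O=[CH:9][NH:1]C1CC1`

Before any energy is quoted, the bookkeeping has to be right. C9-H9 breaks and N1-H1 breaks; H9-H1 forms. The whole step is `O=[CH:9][NH:1]C1CC1>>[H][H].O=[C:9]=[N:1]C1CC1`. In the reactant `O=[CH:9][NH:1]C1CC1` the formyl carbon C9 carries H9 and is bonded to N1, and N1 carries H1 and a cyclopropyl group. The two hydrogens therefore sit on neighbouring atoms. They leave as `[H][H]`, and what remains is `O=[C:9]=[N:1]C1CC1`, where C9-N1 rises to a double bond.

What shape does the saddle point have? The reacting atoms form a ring of four atoms there: C9, H9, H1 and N1.

What has to be fixed before a barrier means anything? The level at which the geometries were found, the kind of energy, the medium and the zero. For this text, what follows is electronic energy at B3LYP-D3(BJ)/def2-SVP in the gas phase wherever nothing else is named, with each barrier counted from the minimum at the reactant end of the path. The saddle point and the minima on both sides were optimised at that level, and every other level named below is a single point on those geometries.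

How high is the barrier for this step, and what does each level make of it? In the calculation, with the saddle point and the minima on both sides kept as optimised at B3LYP-D3(BJ)/def2-SVP, the barrier in electronic energy above the minimum at the reactant end of the path in the gas phase comes to 80.9 kcal/mol at B3LYP-D3(BJ)/def2-SVP, 81.2 kcal/mol at B3LYP/def2-SVP, 85.5 kcal/mol at M06-2X/def2-TZVP and 84.1 kcal/mol at ωB97M-V/def2-TZVP.

What does the step cost from end to end? The geometry's own level yields a reaction energy in electronic energy between the minima at the two ends of the path at B3LYP-D3(BJ)/def2-SVP in the gas phase that comes to 24.1 kcal/mol. With the dispersion term left out there is a reaction energy in electronic energy between the minima at the two ends of the path at B3LYP/def2-SVP//B3LYP-D3(BJ)/def2-SVP in the gas phase that comes to 22.9 kcal/mol. The next level returns a reaction energy in electronic energy between the minima at the two ends of the path at M06-2X/def2-TZVP//B3LYP-D3(BJ)/def2-SVP in the gas phase that comes to 25.1 kcal/mol. The remaining one has a reaction energy in electronic energy between the minima at the two ends of the path at ωB97M-V/def2-TZVP//B3LYP-D3(BJ)/def2-SVP in the gas phase that comes to 26.6 kcal/mol.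

Now the shifts in the barrier against the geometry's own level, in the same order. What does the dispersion term do to it? Computed, at B3LYP-D3(BJ)/def2-SVP, in electronic energy, the D3(BJ) dispersion term moves the barrier, counted from the minimum at the reactant end of the path, by 0.3 kcal/mol, which counts as about the same. What of the second level? Here, set against B3LYP-D3(BJ)/def2-SVP, M06-2X/def2-TZVP//B3LYP-D3(BJ)/def2-SVP raises the barrier, counted from the minimum at the reactant end of the path, by 4.6 kcal/mol, both in electronic energy in the gas phase. And the third? For this saddle point, set against B3LYP-D3(BJ)/def2-SVP, ωB97M-V/def2-TZVP//B3LYP-D3(BJ)/def2-SVP raises the barrier, counted from the minimum at the reactant end of the path, by 3.2 kcal/mol, both in electronic energy in the gas phase.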